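Four bonds to hydrogen have to be made or broken in `C[CH2:9][OH:7].CC(C)/[CH:5]=[N:3]/C>>C[CH:9]=[O:7].CC(C)[CH2:5][NH:3]C`: H9-C5 and H7-N3 form, while H9-C9 and O7-H7 break. The step drawn here, read from left to right, is an uncatalysed transfer of two hydrogens from an alcohol to an imine. The alcohol is ethanol, `C[CH2:9][OH:7]`, whose C9 bears a methyl group, H9, a further hydrogen and O7, and whose O7 bears H7. The imine `C/[N:3]=[CH:5]/C(C)C` has a double bond between C5 and N3; C5 bears an isopropyl group and one hydrogen, and N3 bears a methyl group. C9-O7 rises to a double bond and C5-N3 drops to a single bond. The products are acetaldehyde `C[CH:9]=[O:7]`, with C9 bearing the methyl group and one hydrogen, and the secondary amine `C[NH:3][CH2:5]C(C)C`, with C5 now a methylene carbon holding the former H9 and N3 holding the former H7 beside its methyl group. Measured from the separated molecules, the two barriers share one level, B3LYP-D3(BJ)/def2-SVP in the gas phase, which also gave geometries and harmonic frequencies; in this class two molecules meet at the saddle point. Zero-point energy is what a molecule's vibrations keep at absolute zero; a barrier takes in its change from starting point to saddle point. This step's barrier is 18.5 kcal/mol in electronic energy and 16.6 kcal/mol with zero-point energy: a correction of -1.9 kcal/mol. In the 188 steps counted for this class the median correction is -1.7 kcal/mol, four in five from -2.2 kcal/mol to -1.0 kcal/mol; this step's correction lies inside that range. With 1.7 kcal/mol taken off, the electronic barrier met the barrier with zero-point energy within 0.7 kcal/mol in at least four of five counted steps; the same serves for a further step of the class. Checked on this step itself: 16.8 kcal/mol from the rule, 16.6 kcal/mol from the calculation, a distance of 0.2 kcal/mol, inside the margin.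

How often such an estimate holds was counted on some computed cases of the class; for further cases it may hold less often.

On the same geometries the more reliable ωB97M-V/def2-TZVP gives this step an electronic barrier of 28.4 kcal/mol.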